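Bonds to keep track of, labels as in `Fc1[c:8](cc(S(=O)(c2ccccc2)=O)nc1OCC)[O-:1].C[CH2:3][Br:9]>>[c:8]1([O:1][CH2:3]C)cc(nc(c1F)OCC)S(=O)(=O)c1ccccc1.[Br-:9]`: O1-C3 forms and C3-Br9 breaks. What happens here is a displacement of halide from an alkyl halide by an aryloxide. On the left, O1 is bonded to ring carbon C8 and carries the negative charge, and C3 is the methylene carbon of the bromoethane, bonded to Br9. On the right, C3 is bonded to O1 and Br9 stands alone as bromide. The ring also bears a fluorine on the carbon next to C8, an ethoxy group and a phenylsulfonyl group.

One saddle point, but several honest ways to quote it. How high is the barrier in bare electronic energy over the isolated molecules? How far does that number move once free energy replaces electronic energy? And what does the count look like from the minimum that the two partners form?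

Ground rules for every number below: values are gas-phase electronic energy, counted from the separate molecules, unless said otherwise. Behind both energies and geometries stands a neural network potential named OrbMol v2. For the step as drawn, the computation gives a barrier that comes to 4.6 kcal/mol above the separate molecules, in electronic energy. The barrier comes from a single starting conformer.

Now the kind of energy. Note to self on the low modes after Grimme: each vibration's entropy is placed between that of a harmonic oscillator and that of a free rotor, the softer the vibration the closer to the rotor, while zero-point energy and enthalpy stay harmonic. In free energy (low modes after Grimme, at 298 K and 1 atm), the barrier from the separated molecules is 13.9 kcal/mol higher than in electronic energy. The step then stands at a barrier that comes to 18.5 kcal/mol above the separate molecules, in free energy.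

Next, the zero. Two partners offer two candidates for it: the isolated molecules, or the minimum they form with each other. Counting from that minimum, this step shows a barrier that comes to 16.4 kcal/mol above the partners' complex, in electronic energy. From the two partners' complex the electronic barrier is 11.8 kcal/mol higher than from the separated molecules. The free-energy counterpart of this count is a barrier that comes to 17.2 kcal/mol above the complex of the two partners, in free energy. The potential mimics ωB97M-V in def2-TZVPD.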